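`c1ccc([C:8]#[N+:2][S-:7])cc1.C[C:4]1=[CH:3]C1`

A phenyl ring sits on C8 of the first partner, next to N2 and the terminal S7, while a methyl group sits on C4 of the three-membered ring and C3 carries a hydrogen: `c1ccc([C:8]#[N+:2][S-:7])cc1.C[C:4]1=[CH:3]C1>>C[C@:4]12C[C@H:3]1[S:7][N:2]=[C:8]2c1ccccc1`.

Which bonds change? C8-C4 forms and S7-C3 forms. C4-C3 drops to a single bond, and C8-N2, drawn triple on the left, is drawn double on the right. The product as drawn holds a five-membered ring fused to a three-membered ring.

As drawn, from left to right, this step is a 1,3-dipolar cycloaddition of a nitrile sulfide to an alkene.

What would one expect from these structures? The forecaster reasoned that nitrile sulfides are reactive partners and that cyclopropenes are among the most reactive alkenes for such a step. It reasoned that the bent ring already holds part of the distortion needed on the way to the saddle point. Both points should ease the climb. The forecaster expected the step to run downhill. It reasoned that two pi bonds are traded for two new sigma bonds and that an unstable dipole is consumed. The ring of the cyclopropene was expected to relax on becoming a cyclopropane, which would add to the energy released.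

How high is the barrier? Energies are given in electronic energy at ωB97M-V/def2-TZVP//B3LYP-D3(BJ)/def2-SVP in the gas phase and a barrier is counted from the separated molecules, unless something else is named. The calculation finds a 6.9 kcal/mol barrier above the separated molecules, in electronic energy at ωB97M-V/def2-TZVP//B3LYP-D3(BJ)/def2-SVP in the gas phase. The blind forecast of 8.0 kcal/mol for the barrier in electronic energy above the separated molecules at ωB97M-V/def2-TZVP//B3LYP-D3(BJ)/def2-SVP in the gas phase came out 1.1 kcal/mol too high, which counts as a hit.

What does the same saddle point look like in other kinds of energy? Zero-point energy brings a 7.7 kcal/mol barrier above the separated molecules, in electronic energy with zero-point energy at ωB97M-V/def2-TZVP//B3LYP-D3(BJ)/def2-SVP in the gas phase. The enthalpy of activation is the enthalpy of the saddle point minus that of the separated molecules: electronic energy plus zero-point and thermal energy, plus the pressure-volume term. Its value here is a 7.3 kcal/mol barrier above the separated molecules, in enthalpy at ωB97M-V/def2-TZVP//B3LYP-D3(BJ)/def2-SVP in the gas phase. The step to free energy shows a 19.7 kcal/mol barrier above the separated molecules, in free energy (harmonic, 1 atm) at ωB97M-V/def2-TZVP//B3LYP-D3(BJ)/def2-SVP in the gas phase. Treating the low modes after Grimme yields a 20.3 kcal/mol barrier above the separated molecules, in free energy (low modes after Grimme, 1 atm) at ωB97M-V/def2-TZVP//B3LYP-D3(BJ)/def2-SVP in the gas phase. Changing the standard state gives a 17.8 kcal/mol barrier above the separated molecules, in free energy (harmonic, 1 M) at ωB97M-V/def2-TZVP//B3LYP-D3(BJ)/def2-SVP in the gas phase. Both changes at once give an 18.4 kcal/mol barrier above the separated molecules, in free energy (low modes after Grimme, 1 M) at ωB97M-V/def2-TZVP//B3LYP-D3(BJ)/def2-SVP in the gas phase.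

How far does the barrier move when the level changes on the same geometries? On the geometries optimised at B3LYP-D3(BJ)/def2-SVP, the saddle point's and those of the minima on both sides, the barrier in electronic energy above the separated molecules in the gas phase comes to 3.2 kcal/mol at B3LYP-D3(BJ)/def2-SVP, 6.9 kcal/mol at M06-2X/6-31G(d), 8.6 kcal/mol at M06-2X/def2-TZVP, 6.2 kcal/mol at ωB97X-D/def2-SVP and 6.9 kcal/mol at ωB97M-V/def2-TZVP. Set against the level of the geometries, going from B3LYP-D3(BJ)/def2-SVP to M06-2X/6-31G(d)//B3LYP-D3(BJ)/def2-SVP, in electronic energy in the gas phase, raises the barrier, counted from the separated molecules, by 3.7 kcal/mol. In the same comparison, going from B3LYP-D3(BJ)/def2-SVP to M06-2X/def2-TZVP//B3LYP-D3(BJ)/def2-SVP, in electronic energy in the gas phase, raises the barrier, counted from the separated molecules, by 5.4 kcal/mol. Last in that comparison, going from B3LYP-D3(BJ)/def2-SVP to ωB97X-D/def2-SVP//B3LYP-D3(BJ)/def2-SVP, in electronic energy in the gas phase, raises the barrier, counted from the separated molecules, by 3.0 kcal/mol.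

Where does the step lead? The path ends with a reaction energy of -70.2 kcal/mol between the minima at the two ends of the path, in electronic energy at ωB97M-V/def2-TZVP//B3LYP-D3(BJ)/def2-SVP in the gas phase. It also shows a reaction energy of -59.7 kcal/mol between the minima at the two ends of the path, in electronic energy at B3LYP-D3(BJ)/def2-SVP in the gas phase. The separated species give a reaction energy of -75.8 kcal/mol between the separate, relaxed molecules of the two sides, in electronic energy at ωB97M-V/def2-TZVP//B3LYP-D3(BJ)/def2-SVP in the gas phase. The blind forecast of -68.0 kcal/mol for the reaction energy in electronic energy between the separate, relaxed molecules of the two sides at ωB97M-V/def2-TZVP//B3LYP-D3(BJ)/def2-SVP in the gas phase came out 7.8 kcal/mol too high.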